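I start with the groups next to the reacting atoms in `CS(=O)(=O)[C:2]([CH:7]=[CH2:8])=[CH2:6].COC(=O)C[CH:9]=[O:4]>>COC(=O)C[C@H:9]1[CH2:8][CH:7]=[C:2](S(C)(=O)=O)[CH2:6][O:4]1`. The diene has four carbons in a row: C6, C2, C7 and C8. C2 carries the methylsulfonyl group, so that group stands on an inner carbon of the diene, directly beside the methylene end C6. C8 is the other methylene end, and C7, which holds only a hydrogen, links it to C2. In the aldehyde, C9 is double-bonded to O4, and C9 also holds a hydrogen and a methylene group that leads on to the methyl ester group. The ester group stays unchanged on the side chain at C9.

The step drawn here, read from left to right, is a hetero-Diels-Alder reaction of a diene with a heterodienophile.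

Two bonds form, C8-C9 and C6-O4. C7-C2 rises to a double bond, while C8-C7, C2-C6 and C9-O4 each drop to a single bond. The product is a six-membered ring of O4, C9, C8, C7, C2 and C6, with the sulfonyl group still on C2. At the saddle point the reacting atoms form a ring of six atoms, in the exo arrangement.

How high is the barrier to this ring closure? Counted from where? Does the figure stay put when the method changes, or when a medium surrounds the molecules?

An energy needs a convention before it means anything: unless something else is named, barriers are counted from the separated molecules and given in electronic energy, in the gas phase, at ωB97M-V/def2-TZVP//B3LYP-D3(BJ)/def2-SVP. With that settled, the calculation puts this ring closure at a barrier that comes to 19.7 kcal/mol in electronic energy above the separated molecules at ωB97M-V/def2-TZVP//B3LYP-D3(BJ)/def2-SVP in the gas phase.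

The two molecules also form a complex, and that complex is a starting point of its own. Counted from there, the step has a barrier that comes to 25.3 kcal/mol in electronic energy above the complex of the two partners at ωB97M-V/def2-TZVP//B3LYP-D3(BJ)/def2-SVP in the gas phase.

The gap between the two starting points can also be read at the level used for the geometries. Counted from the complex of the two partners the barrier in electronic energy at B3LYP-D3(BJ)/def2-SVP in the gas phase is 8.5 kcal/mol higher than counted from the separated molecules. Keep basis-set superposition in mind: with a double-zeta basis, partners that sit close use each other's basis functions, so the complex and the saddle point both come out a few kcal/mol too low relative to the separated molecules.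

Now hold the geometries still and change only the method. On the geometries optimised at B3LYP-D3(BJ)/def2-SVP, the saddle point's and those of the minima on both sides, the barrier in electronic energy above the separated molecules in the gas phase comes to 13.1 kcal/mol at B3LYP-D3(BJ)/def2-SVP, 20.1 kcal/mol at M06-2X/def2-TZVP, 16.9 kcal/mol at ωB97X-D/def2-SVP, 21.4 kcal/mol at ωB97X-D/def2-TZVP and 19.7 kcal/mol at ωB97M-V/def2-TZVP.

Each method can then be set beside the geometry's own level, one at a time. Set against B3LYP-D3(BJ)/def2-SVP, M06-2X/def2-TZVP//B3LYP-D3(BJ)/def2-SVP raises the barrier, counted from the separated molecules, by 7.0 kcal/mol; both barriers are in electronic energy in the gas phase. In the same way, set against B3LYP-D3(BJ)/def2-SVP, ωB97X-D/def2-SVP//B3LYP-D3(BJ)/def2-SVP raises the barrier, counted from the separated molecules, by 3.8 kcal/mol; both barriers are in electronic energy in the gas phase, and set against B3LYP-D3(BJ)/def2-SVP, ωB97X-D/def2-TZVP//B3LYP-D3(BJ)/def2-SVP raises the barrier, counted from the separated molecules, by 8.3 kcal/mol; both barriers are in electronic energy in the gas phase.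

Last comes the medium around the molecules, with two models for each of two solvents. The barrier, counted from the separated molecules, rises by 1.3 kcal/mol on the way from the gas phase into a conductor-like polarizable continuum model of toluene, at B3LYP-D3(BJ)/def2-SVP, in electronic energy, and the barrier, counted from the separated molecules, rises by 1.2 kcal/mol on the way from the gas phase into the SMD (solvation model based on density) continuum model of toluene, at B3LYP-D3(BJ)/def2-SVP, in electronic energy. For the other solvent, the barrier, counted from the separated molecules, rises by 2.4 kcal/mol on the way from the gas phase into a conductor-like polarizable continuum model of acetonitrile, at B3LYP-D3(BJ)/def2-SVP, in electronic energy, and the barrier, counted from the separated molecules, rises by 1.9 kcal/mol on the way from the gas phase into the SMD (solvation model based on density) continuum model of acetonitrile, at B3LYP-D3(BJ)/def2-SVP, in electronic energy.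

Where does the step lead? The ring closure has a reaction energy that comes to -21.9 kcal/mol in electronic energy between the minima at the two ends of the path at ωB97M-V/def2-TZVP//B3LYP-D3(BJ)/def2-SVP in the gas phase. It also has a reaction energy that comes to -18.6 kcal/mol in electronic energy between the minima at the two ends of the path at B3LYP-D3(BJ)/def2-SVP in the gas phase.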